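Here is what we have on the board: `NC(=O)[C@H]1C[C@H:5]2[CH:4]=[CH:9][C@@H:2]1[C:6](=O)[O:1]2>>O=[C:6]=[O:1].NC(=O)[C@H]1C[CH:5]=[CH:4][CH:9]=[CH:2]1`. C2 carries the lactone carbonyl carbon C6 and is joined to C9 of the ring double bond. Next door to C2 sits the carbon with the carboxamide group. C5 carries the lactone oxygen O1 and is joined to C4, the other end of that double bond. Its remaining ring neighbour is a plain methylene carbon.

The step drawn here, read from left to right, is a retro-Diels-Alder loss of carbon dioxide from the bicyclic adduct of a 2-pyrone and an alkene.

Two bonds break, C2-C6 and C5-O1. C2-C9 and C4-C5 each rise to a double bond, O1-C6 rises to a double bond as well, and C9-C4 drops to a single bond.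

The forecaster pictured a single concerted event. The forecaster reasoned that the carboxamide group would be a mere spectator. It expected C5-O1 cleavage to lead and to create some charge separation. That charge separation should add to the barrier. The forecaster expected the stability of carbon dioxide and the conjugation of the new diene to outweigh the bonds given up, so the step should run downhill.

How high is the saddle point? For the rest of the board, unless the sentence names something else, read every energy as electronic energy at ωB97M-V/def2-TZVP on geometries from B3LYP-D3(BJ)/def2-SVP in the gas phase and every barrier as measured from the reactant at its lowest located minimum. The calculation finds a barrier of 37.4 kcal/mol above the reactant at its lowest located minimum, in electronic energy at ωB97M-V/def2-TZVP//B3LYP-D3(BJ)/def2-SVP in the gas phase. The blind forecast of 29.0 kcal/mol for the barrier in electronic energy above the reactant at its lowest located minimum at ωB97M-V/def2-TZVP//B3LYP-D3(BJ)/def2-SVP in the gas phase proved 8.4 kcal/mol too low.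

Now we go through the kinds of energy one at a time. With zero-point energy in the count, we have a barrier of 34.8 kcal/mol above the reactant at its lowest located minimum, in electronic energy with zero-point energy at ωB97M-V/def2-TZVP//B3LYP-D3(BJ)/def2-SVP in the gas phase. Enthalpy comes next, with a barrier of 35.2 kcal/mol above the reactant at its lowest located minimum, in enthalpy at ωB97M-V/def2-TZVP//B3LYP-D3(BJ)/def2-SVP in the gas phase.

The free energy of activation is the difference in free energy between the saddle point and the reactant, the quantity that enters the rate of a step.

The harmonic treatment comes to a barrier of 34.2 kcal/mol above the reactant at its lowest located minimum, in free energy (harmonic, 1 atm) at ωB97M-V/def2-TZVP//B3LYP-D3(BJ)/def2-SVP in the gas phase. With the low modes treated separately, we reach a barrier of 34.4 kcal/mol above the reactant at its lowest located minimum, in free energy (low modes after Grimme, 1 atm) at ωB97M-V/def2-TZVP//B3LYP-D3(BJ)/def2-SVP in the gas phase. Turning to the standard state, the harmonic treatment stands at a barrier of 34.2 kcal/mol above the reactant at its lowest located minimum, in free energy (harmonic, 1 M) at ωB97M-V/def2-TZVP//B3LYP-D3(BJ)/def2-SVP in the gas phase. The treatment of the low modes stands at a barrier of 34.4 kcal/mol above the reactant at its lowest located minimum, in free energy (low modes after Grimme, 1 M) at ωB97M-V/def2-TZVP//B3LYP-D3(BJ)/def2-SVP in the gas phase.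

From where do we count? The minimum at the reactant end of the path is a starting point of its own, and from it we read a barrier of 37.4 kcal/mol above the minimum at the reactant end of the path, in electronic energy at ωB97M-V/def2-TZVP//B3LYP-D3(BJ)/def2-SVP in the gas phase.

Where does the step lead? The path ends at a reaction energy that comes to -5.3 kcal/mol between the minima at the two ends of the path, in electronic energy at ωB97M-V/def2-TZVP//B3LYP-D3(BJ)/def2-SVP in the gas phase. We also have a reaction energy that comes to -8.0 kcal/mol between the minima at the two ends of the path, in electronic energy at B3LYP-D3(BJ)/def2-SVP in the gas phase. We then write a reaction energy that comes to -2.6 kcal/mol between the separate, relaxed molecules of the two sides, in electronic energy at ωB97M-V/def2-TZVP//B3LYP-D3(BJ)/def2-SVP in the gas phase. The blind forecast of -18.0 kcal/mol for the reaction energy in electronic energy between the separate, relaxed molecules of the two sides at ωB97M-V/def2-TZVP//B3LYP-D3(BJ)/def2-SVP in the gas phase proved 15.4 kcal/mol too low.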